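Which groups sit on or next to the reacting atoms? The enal `CO/[CH:9]=[CH:3]/C=O` has a methoxy group on C9 and a formyl group on C3. The diene `CO[C:5]([CH:4]=[CH2:2])=[CH2:1]` has a methoxy group on C5, and in the second member `FC(F)(F)[C:5]([CH:4]=[CH2:2])=[CH2:1]` a trifluoromethyl group stands on that carbon. Drawn whole, the first reaction is `CO[C:5]([CH:4]=[CH2:2])=[CH2:1].CO/[CH:9]=[CH:3]/C=O>>CO[C:5]1=[CH:4][CH2:2][C@H:9](OC)[C@@H:3](C=O)[CH2:1]1`. Two bonds form, C2-C9 and C1-C3, and the product ring has six atoms. C5 forms neither of them, so the changed group sits next to a reacting atom, C1, and not on one. In the same step C4-C5 rises to a double bond, and C1-C5, C2-C4 and C9-C3 drop to single bonds.

What should this swap do to the barrier? The forecaster judged the enal a muted partner, with its methoxy group working against its aldehyde. It reasoned that a methoxy group on C5 would raise the diene's filled frontier orbital and leave a small orbital gap to the enal. The forecaster expected the opposite from a trifluoromethyl group, which would pull density out of the diene and lower its frontier orbitals. Such a diene should be a weak partner for that enal. The forecaster concluded that the methoxy member would have the lower barrier, and it guessed a size for the gap.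

The setting, unless another is named: electronic energy, ωB97M-V/def2-TZVP//B3LYP-D3(BJ)/def2-SVP, the gas phase, with a barrier measured from the separated molecules. Each member's transition state is the exo one; the endo paths are not compared here. The blind forecast that the methoxy member would have the lower barrier does not hold: the barrier in electronic energy above the separated molecules at ωB97M-V/def2-TZVP//B3LYP-D3(BJ)/def2-SVP in the gas phase for the trifluoromethyl member, 22.6 kcal/mol, is lower than that for the methoxy member, 27.1 kcal/mol. Turning to the size of the gap, the blind forecast of 3.0 kcal/mol for the gap by which the methoxy member would lie below the other, both barriers taken in electronic energy above the separated molecules at ωB97M-V/def2-TZVP//B3LYP-D3(BJ)/def2-SVP in the gas phase, came out 7.5 kcal/mol too large.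

With the trifluoromethyl group on C5, the barrier in electronic energy above the separated molecules at ωB97M-V/def2-TZVP//B3LYP-D3(BJ)/def2-SVP in the gas phase of the trifluoromethyl member lies 4.5 kcal/mol below that of the methoxy member. For comparison, the barrier in electronic energy above the separated molecules at B3LYP-D3(BJ)/def2-SVP in the gas phase for the trifluoromethyl member, 14.8 kcal/mol, is lower than that for the methoxy member, 19.8 kcal/mol.

What do the two transition states look like, bond by bond? The bond orders are of Wiberg's kind, in the IAO basis and the charges are IAO charges, at B3LYP-D3(BJ)/def2-SVP. The changed group stands next to C1. The bond to ask about next is C1-C3. The share of its change in bond order that C1-C3 has made at the transition state of the methoxy member, 28%, is smaller than that at the transition state of the trifluoromethyl member, 36%. The other new bond is C2-C9, and C2 lies two bonds from C5. The share of its change in bond order that C2-C9 has made at the transition state of the methoxy member, 54%, is larger than that at the transition state of the trifluoromethyl member, 43%.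

How do the bonds stand within a member, and where on the path does each transition state lie? C2-C9 is further along than C1-C3 at the transition state of the methoxy member. Along the path, the transition state of the methoxy member is central, and the transition state of the trifluoromethyl member is early.

Where does the step end? The reaction energy in electronic energy between the separate, relaxed molecules of the two sides at ωB97M-V/def2-TZVP//B3LYP-D3(BJ)/def2-SVP in the gas phase for the methoxy member, -38.1 kcal/mol, is higher than that for the trifluoromethyl member, -41.5 kcal/mol.

What charges sit on the reacting carbons? Over three of them, the two members are about the same in the charge on C2, the charge on C9 and the charge on C3, all at the transition state. The remaining carbon is the neighbour of C5, and there the charge on C1 at the transition state of the trifluoromethyl member, -0.23 e, is more positive than that at the transition state of the methoxy member, -0.32 e.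

Does the charge on C1 at the transition state go along with the barrier?

In this pair the lower barrier in electronic energy above the separated molecules at ωB97M-V/def2-TZVP//B3LYP-D3(BJ)/def2-SVP in the gas phase goes with the less negative charge on C1 at the transition state.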